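`COC(OC)[C:6](/[CH:9]=[N:8]/C)=[CH:1]/[O:4][C:2](C)=O>>COC(OC)/[C:6](=[CH:9]/[N:8](C)[C:2](C)=O)[CH:1]=[O:4]`

`C/[N:8]=[CH:9]/[C:6]([N+](=O)[O-])=[CH:1]\[O:4][C:2](C)=O>>C[N:8](/[CH:9]=[C:6](/[N+](=O)[O-])[CH:1]=[O:4])[C:2](C)=O`

Each of the two reactions drawn here, read from left to right, is a 1,5-shift of an acyl group from oxygen to nitrogen.

What stays the same in both reactions is the frame. Each starting material is an enol acetate carrying an imine: the acetyl carbon C2 sits on O4, O4 sits on C1, C1 is double-bonded to C6, C6 is joined to C9, and C9 is double-bonded to N8, which carries a methyl group. In both reactions the acetyl group passes from oxygen to nitrogen: N8-C2 forms and O4-C2 breaks. The double bonds of the chain shift with it. C1-O4 rises to a double bond, C6-C1 drops to a single bond, C9-C6 rises to a double bond, and N8-C9 drops to a single bond. One thing differs, the group on C6: the dimethoxymethyl member has there a carbon bearing two methoxy groups and one hydrogen, the nitro member a nitro group. C6 is an end of neither the bond that forms nor the bond that breaks; it stands in the middle of the chain, next to C1 and C9, two bonds from O4 and two bonds from N8. Each product is an aldehyde at C1 and an amide at N8, where the methyl group, the acetyl group and C9 are attached, and C9 is double-bonded to C6, which bears the dimethoxymethyl or the nitro group.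

Which barrier is the lower is said only for gaps over 1.0 kcal/mol; every barrier below is computed at B3LYP-D3(BJ)/def2-SVP in the gas phase; a barrier means, for both members, the height above the reactant at its lowest located minimum; the geometries come from B3LYP-D3(BJ)/def2-SVP for both kinds of energy, the harmonic frequencies from the same level; for the free energies every molecule counts as an ideal gas at 1 atm and 298.15 K.

In electronic energy, the dimethoxymethyl member has a barrier of 9.6 kcal/mol and the nitro member one of 5.0 kcal/mol: the nitro member has the lower barrier, by 4.6 kcal/mol.

In free energy the barrier is 12.4 kcal/mol for the dimethoxymethyl member and 6.4 kcal/mol for the nitro member: the nitro member has the lower barrier, by 6.0 kcal/mol.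

Going from electronic energy to free energy, the barrier of the dimethoxymethyl member moves by +2.8 kcal/mol, that of the nitro member by +1.4 kcal/mol; with its sign, as the nitro member's barrier less the dimethoxymethyl member's, the gap reads -4.6 kcal/mol and then -6.0 kcal/mol: a move of 1.4 kcal/mol.

Among 171 counted pairs that 150 reactions of the class form, the sizes of the moves have these medians: 2.2 kcal/mol for a barrier, 0.4 kcal/mol for a gap; for eight of ten gaps the move is 1.0 kcal/mol or less; among the 104 pairs with a called gap in electronic energy the order is the same in free energy for 93, the other way round for none and too close to call for 11; this pair is among those counted.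

With a further pair of the class in view, the gap in free energy is estimated as the gap in electronic energy, plus or minus 1.0 kcal/mol in eight cases of ten; a barrier by itself moves by 2.2 kcal/mol in the median, at least twice as far as a gap (0.4 kcal/mol); the 1.0 kcal/mol comes from the spread of the gaps' moves and says nothing of the error of the harmonic treatment.

The gap of this pair moves by 1.4 kcal/mol, which lies beyond the 1.0 kcal/mol that covers eight cases of ten; the pair's order holds: the nitro member has the lower barrier in electronic energy and in free energy.

How often such an estimate holds was counted on some computed cases of the class; for further cases it may hold less often.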